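`CC(C)/[CH:4]=[S+:7]/[O-:6].O=C[CH:1]=[CH2:5]`

Which bonds change when this sulfine adds to this alkene, and how far does the barrier move between two kinds of calculation?

An isopropyl group and one hydrogen sit on C4, and a formyl group and one hydrogen sit on C1, in the reaction as drawn: `CC(C)/[CH:4]=[S+:7]/[O-:6].O=C[CH:1]=[CH2:5]>>CC(C)[C@H:4]1[S:7][O:6][CH2:5][C@@H:1]1C=O`. As drawn, from left to right, this step is a 1,3-dipolar cycloaddition of a sulfine (a thiocarbonyl oxide) to an alkene.

Take the sulfine on its own, `CC(C)/[CH:4]=[S+:7]/[O-:6]`. C4 is joined to S7 by a double bond. S7 carries the formal positive charge and a single bond to O6, and O6 carries the formal negative charge. C4, S7 and O6 are linked in an open chain of three atoms, with a carbon at one end and an oxygen at the other.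

Now the alkene, `O=C[CH:1]=[CH2:5]`. Its double bond is C1-C5. C1 carries the formyl group, whose carbon is attached directly to it, and C5 is a bare methylene end with two hydrogens and no substituent.

Two bonds form between these molecules. C4-C1 is a new bond between the carbon end of the sulfine and the formyl-bearing alkene carbon. O6-C5 is a new bond between the oxygen end of the sulfine and the methylene end of the alkene. C4-S7 drops to a single bond, and C1-C5 drops to a single bond. The isopropyl and formyl groups change none of their own bonds.

The product, `CC(C)[C@H:4]1[S:7][O:6][CH2:5][C@@H:1]1C=O`, has a new five-membered ring of C4, S7, O6, C5 and C1, and it carries no formal charges. C4 and C1 are now stereocentres, and C5 now bears O6.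

On geometries from B3LYP-D3(BJ)/def2-SVP throughout: electronic energies in the gas phase, with barriers from the separated molecules. This step's barrier reads 4.2 kcal/mol at B3LYP-D3(BJ)/def2-SVP and 16.1 kcal/mol at ωB97M-V/def2-TZVP, a move by +11.9 kcal/mol. The class's own record, 423 steps computed alike: a median move of +11.7 kcal/mol, eight of ten from +10.7 kcal/mol to +12.6 kcal/mol: this step lies inside that span. In eight of ten or more of these steps the class's median, added to the barrier at B3LYP-D3(BJ)/def2-SVP, gave the barrier at ωB97M-V/def2-TZVP to within 1.0 kcal/mol: on a next step of the class computed alike allow for that much. Held against this step: the sum, 15.9 kcal/mol, lies 0.2 kcal/mol from the barrier at ωB97M-V/def2-TZVP, 16.1 kcal/mol: inside the allowance.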